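`CC[C:2]#[N+:3][N-:1]C.CO[C:4]#[CH:7]>>CC[c:2]1[n:3][n:1](C)[cH:7][c:4]1OC`

`C[N-:1][N+:3]#[C:2]C(F)(F)F.CO[C:4]#[CH:7]>>CO[c:4]1[c:2](C(F)(F)F)[n:3][n:1](C)[cH:7]1`

Read from left to right, both reactions drawn here are of one class: each is a 1,3-dipolar cycloaddition of a nitrile imine to an alkyne.

The two structures differ in one group: on C2 of the nitrile imine the ethyl member carries an ethyl group, and the trifluoromethyl member carries a trifluoromethyl group. Everything else is common to both. In each nitrile imine C2 is triply bonded to N3, which bears the formal positive charge, and N3 is joined to N1, which bears the formal negative charge and a methyl group. The partner in both members is methoxyacetylene, a terminal alkyne: C4 carries the methoxy group and C7 carries the hydrogen. Two bonds form, C2-C4 and N1-C7, joining the ends of the nitrile imine to the ends of the alkyne. No bond breaks as drawn; C2-N3 and C4-C7, triple in the reactants, become ring bonds of the product. The varied group sits directly on C2, an atom that acquires a new bond, the one to C4. The products are pyrazoles, rings of five atoms in the order C2, N3, N1, C7, C4. Each has a methyl group on N1, a methoxy group on C4 and a hydrogen on C7; C2 holds the ethyl group in the product of the ethyl member and the trifluoromethyl group in the product of the trifluoromethyl member.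

Either member's barrier starts from the separated molecules; the barriers are told in electronic energy, all of them at B3LYP-D3(BJ)/def2-SVP; the energies in both media rest on the geometries optimised in the gas phase; two barriers that lie 1.0 kcal/mol or less apart count as too close to call. In the gas phase the barrier is 3.7 kcal/mol for the ethyl member and 4.9 kcal/mol for the trifluoromethyl member; between the two lies a gap of 1.2 kcal/mol, the ethyl member being the lower. In a conductor-like polarizable continuum model of acetonitrile one finds a barrier of 5.8 kcal/mol for the ethyl member and of 7.0 kcal/mol for the trifluoromethyl member; between the two lies a gap of 1.2 kcal/mol, the ethyl member being the lower. Between the gas phase and the conductor-like model of acetonitrile the two barriers move by +2.1 kcal/mol (the ethyl member) and +2.1 kcal/mol (the trifluoromethyl member): taken as the trifluoromethyl member's barrier less the ethyl member's, the gap is +1.2 kcal/mol before the change and after, no move to the tenth. Across 35 counted pairs of 56 reactions in this class, the median size of a barrier's move is 1.8 kcal/mol, that of a gap's move 0.5 kcal/mol; 0.8 kcal/mol or less holds for eight of ten gaps; the order that is called in the gas phase, in 20 pairs, stands in the conductor-like model of acetonitrile in 15, is turned round in none and is too close to call in 5; the count holds this pair too. With a further pair of the class in view, take the gap in the gas phase as the estimate of the gap in the conductor-like model of acetonitrile, usually to within 0.8 kcal/mol; a barrier by itself moves by 1.8 kcal/mol in the median, at least twice as far as a gap (0.5 kcal/mol); none of these numbers says how accurate the continuum model is. For this pair the gap's move is 0.0 kcal/mol: within the 0.8 kcal/mol of eight in ten; the pair's order holds: the ethyl member has the lower barrier in the gas phase and in the conductor-like model of acetonitrile.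

How often such an estimate holds was counted on some computed cases of the class; for further cases it may hold less often.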